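How high is the barrier when one aromatic ring swings past its neighbour? Turn to the drawings before any energy. In each the step is the passage of two joined aromatic rings through a common plane. Every figure below comes from a single source. Both geometries and energies were taken from a neural network potential named OrbMol v2. For each axis, list the atoms beside it, then pair them across the plane.

Begin with molecule A, `[cH:2]1[c:1]([c:3](F)ccc1)-[n:5]1[c:4]2[O:6]S(=O)(=O)C[C@H](c3ccc(c(C)c3)Br)c2c(C)[n:7]1`. Its axis runs from N5 of a pyrazole ring to C1 of a fluorinated benzene ring. The pyrazole ring bears a methyl group and shares an edge with a sulfonate ester ring, and O6 of that ester sits on C4. Around N5-C1 of molecule A, N7 is bare, C4 belongs to a fused ring, C2 bears a hydrogen and C3 bears a fluorine. Going through the plane brings C4 of molecule A past C2 and N7 past C3. At the saddle point the angle between the two ring planes of molecule A comes to 1°; it is about 55° in the form it leaves and about 55° in the form it reaches. At the saddle point, where C4 of molecule A meets C2, O6···H2 is down to 2.16 Å.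

Now take molecule B, `O=C(Nc1cc(ccc1)C1CCN(CCCn2[n:10][c:9]([c:11]3ccccc3c2=O)-[c:15]2[cH:14]c(F)cc(F)[c:12]2[F:13])CC1)C`. Here C9 lies in the nitrogen-bearing ring of a phthalazinone, and C15 belongs to a benzene ring carrying fluorine atoms. Of the four atoms beside the axis of molecule B, C11 belongs to a fused ring, N10 is bare, C12 bears a fluorine and C14 bears a hydrogen. Going through the plane brings C12 of molecule B past N10 and C14 past C11. The angle between the two ring planes of molecule B reads 12° at the transition state, against about 55° in the form it leaves and about 60° in the form it reaches. At the transition state, where C12 of molecule B meets N10, F13···N10 is down to 2.52 Å.

Last comes molecule C, `c1c[c:19]([F:16])[c:22]([cH:18]c1Cl)-[c:21]1[c:20]2c(c(OC)c(OC)cc2[nH]c([n:17]1)=O)OC`. C21 lies in the nitrogen-bearing ring of a quinazolinone, and C22 belongs to a benzene ring carrying fluorine and chlorine. A methoxy group sits on the ring atom bonded to C20. Of the four atoms beside the axis of molecule C, C18 bears a hydrogen, C19 bears a fluorine, N17 is bare and C20 belongs to a fused ring. Going through the plane brings C19 of molecule C past N17 and C18 past C20. In the form it leaves the angle between the two ring planes of molecule C is about 55°, at the transition state 23°, in the form it reaches about 60°. On the edge where C19 of molecule C faces N17, the closest contact at the saddle point is F16···N17 at 2.53 Å.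

A single way over the top was located in each molecule, and others may exist. Molecule A turns on a bond from nitrogen to carbon, whereas molecules B and C each turn on a bond between carbons. The potential approximates ωB97M-V/def2-TZVPD.

How do the barriers rank? Gas-phase electronic energy is meant, counted from the starting minimum. The computation returns a barrier of 5.1 kcal/mol for molecule A. Each barrier comes from one starting conformer only. The end of molecule A lies at 0.9 kcal/mol against the start, which counts as level. The second saddle point carries a barrier of 11.5 kcal/mol for molecule B. The end minus the start of molecule B is 0.3 kcal/mol, too little to call one the lower. The third calculation yields a climb of 17.2 kcal/mol to the saddle point for molecule C. The end minus the start of molecule C comes to 0.9 kcal/mol, and the two count as level. Ranked by rising barrier: molecule A, molecule B, molecule C. Look back at the drawings: a chain from the far ring nitrogen of molecule B leads through a piperidine ring to an acetamidophenyl group, and methoxy groups line the benzene ring of molecule C. The molecules differ in more than the groups beside the axis.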